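`C/[CH:5]=[N+:9](/C)[O-:6].[CH2:3]=[CH2:2]>>C[C@H:5]1[N:9](C)[O:6][CH2:2][CH2:3]1`

`C/[N+:9]([O-:6])=[CH:5]/c1ccc(F)cc1.[CH2:3]=[CH2:2]>>C[N:9]1[O:6][CH2:2][CH2:3][C@H:5]1c1ccc(F)cc1`

The two reactions drawn here belong to one class: read from left to right, each is a 1,3-dipolar cycloaddition of a nitrone to an alkene.

Both reactions share one frame: ethene, with its double bond between C2 and C3, meets a nitrone in which C5 is double-bonded to N9. In that nitrone, N9 bears a positive formal charge, a methyl group and O6, and O6 bears a negative formal charge. Two bonds form, the same two in each member: C5-C3 joins the nitrone carbon to one ethene carbon, and O6-C2 joins the nitrone oxygen to the other. C5-N9 drops to a single bond, and C3-C2 drops to a single bond. No atom leaves either molecule, and the drawn products carry no formal charges. The one group that is changed stands on C5, directly on an atom of the new bond C5-C3. The methyl member has a methyl group there; the 4-fluorophenyl member has a benzene ring bonded through one ring carbon, with fluorine on the ring carbon opposite. Each product is a saturated five-membered ring of O6, N9, C5, C3 and C2, with a methyl group on N9 and the changed group on C5, a stereocentre as drawn.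

The two barriers have the same kind of zero: the separated molecules; both kinds of energy rest on the geometries computed at B3LYP-D3(BJ)/def2-SVP, and the harmonic frequencies are computed there too; the numbers compared are barriers at B3LYP-D3(BJ)/def2-SVP in the gas phase; at 1.0 kcal/mol or less a gap counts as too close to call; the free energies are for 298.15 K, each molecule taken as an ideal gas at 1 atm; at the saddle point the two molecules move as one: of two molecules' translation and rotation only one molecule's is left, and the free energy counts that loss where the electronic energy does not.

In electronic energy, the methyl member has a barrier of 9.3 kcal/mol and the 4-fluorophenyl member one of 11.2 kcal/mol; the methyl member's is the lower by 1.9 kcal/mol.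

The barriers in free energy are 23.1 kcal/mol for the methyl member and 24.5 kcal/mol for the 4-fluorophenyl member; between the two lies a gap of 1.4 kcal/mol, the methyl member being the lower.

Between electronic energy and free energy the two barriers move by +13.8 kcal/mol (the methyl member) and +13.3 kcal/mol (the 4-fluorophenyl member); the 4-fluorophenyl member's barrier less the methyl member's makes a gap of +1.9 kcal/mol before the change and of +1.4 kcal/mol after, a move of 0.5 kcal/mol.

Over 161 counted pairs, made of 208 reactions of this class, by size, the median move is 14.5 kcal/mol for a barrier and 0.5 kcal/mol for a gap, and eight gaps of ten move by 0.8 kcal/mol or less; among the 97 pairs with a called gap in electronic energy the order is the same in free energy for 80, the other way round for none and too close to call for 17; this pair is among those counted.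

Where a further pair of the class comes in, what the gap is in electronic energy serves as the estimate in free energy, and eight of ten stay within 0.8 kcal/mol of that; against a gap's 0.5 kcal/mol, a barrier's own median move is 14.5 kcal/mol: twice as much or more; how true the harmonic treatment is lies outside these numbers.

This pair's gap moves by 0.5 kcal/mol, within the allowance of 0.8 kcal/mol; and the order stands: the lower barrier is the methyl member's in electronic energy and in free energy.

How often such an estimate holds was counted on some computed cases of the class; for further cases it may hold less often.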